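Bonds to make and break in `C=C/[CH:8]=[N+:3](\C)[CH2-:4].CS[C:7]#[C:1]C>>C=C[C@H:8]1[N:3](C)[CH2:4][C:7](SC)=[C:1]1C`: C8-C1 and C4-C7 form, C8-N3 drops to a single bond, and the triple bond C1-C7 ends up as a double bond. The step drawn here, read from left to right, is a 1,3-dipolar cycloaddition of an azomethine ylide to an alkyne.

Left side, the ylide: an open chain in which N3 bears the formal positive charge and a methyl group, with a double bond to C8 and a single bond to C4. C4 is a methylene end with the formal negative charge. C8 holds one hydrogen and a vinyl group. The partner is a neutral alkyne: C7 bears a methylthio group, attached through sulfur, and C1 bears a methyl group. Note the pairing: the methylene end C4 bonds to the sulfur-bearing C7, while the vinyl-bearing C8 bonds to the methyl-bearing C1. No connection between two atoms is severed outright.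

Right side, one neutral molecule: a five-membered ring running N3, C4, C7, C1, C8 and back to N3. Both formal charges are gone, and N3 is a ring nitrogen with three single bonds. C4 is a ring methylene between N3 and C7. C8 is a stereocentre, drawn with one defined configuration.

The energies are electronic, in the gas phase; reaction energies are differences between the separate, relaxed molecules of the two sides; both levels are run on one set of geometries, from B3LYP-D3(BJ)/def2-SVP. This step's reaction energy reads -77.6 kcal/mol at B3LYP-D3(BJ)/def2-SVP and -83.6 kcal/mol at ωB97M-V/def2-TZVP; that is a shift of -6.0 kcal/mol. In this class, with 482 steps counted, shifts run from -5.5 kcal/mol to -1.4 kcal/mol in eight cases of ten, with a median of -3.8 kcal/mol; this step is among those counted and lies under that span. For a further step in this class, its reaction energy at B3LYP-D3(BJ)/def2-SVP less 3.8 kcal/mol stands for the one at ωB97M-V/def2-TZVP, give or take 2.4 kcal/mol, that span's farthest reach from its median; the margin tells how well the one level can stand in for the other in this class, not how accurate either is. Worked on this step, -77.6 kcal/mol less 3.8 kcal/mol makes -81.4 kcal/mol, against -83.6 kcal/mol at ωB97M-V/def2-TZVP; 2.2 kcal/mol apart, inside the margin; a step beyond the span's end nearer the median can still lie inside the margin, which is the span's longer side.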